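`CCSc1ccc(-c2nccs2)c2c1[C:6](=[O:2])C[C@H](C)C2.[RuH:3]<-1<-2<-3<-4<-5<-6(<-[cH]7[cH]5[cH]4[cH]3[cH]1[cH]27)[O]CC[NH:5]6C`

Through this step the thiazole ring, the ethylthio group, the ring bearing the methyl group and the chelate ring through Ru3 and N5 all stay in place. You asked: how high is the barrier to turning this ketone into its alcohol? Here is the step: `CCSc1ccc(-c2nccs2)c2c1[C:6](=[O:2])C[C@H](C)C2.[RuH:3]<-1<-2<-3<-4<-5<-6(<-[cH]7[cH]5[cH]4[cH]3[cH]1[cH]27)[O]CC[NH:5]6C>>CCSc1ccc(-c2nccs2)c2c1[C@@H:6]([OH:2])C[C@H](C)C2.[Ru:3]1<-2<-3<-4<-5<-6([N:5](C)CC[O]1)<-[cH]1[cH]2[cH]3[cH]6[cH]4[cH]51`. Read the metal side first: Ru3 carries H3, and N5, bonded to Ru3, carries H5 and a methyl group. In kind, the step is a transfer of two hydrogens, one from ruthenium and one from nitrogen, to a carbonyl group. On the ketone side, O2 sits on C6, and C6 joins the ring beside the carbon bearing the ethylthio group. By the drawing, C6-H3 and O2-H5 form while Ru3-H3 and N5-H5 break. The ligands of Ru3 at the start include benzene and an amino alkoxide. A neural network potential named OrbMol v2 provided both energies and geometries. At the start and at the end the two molecules form one complex.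

The forecaster had the structures, the type of step, the method and a remark on the start, but no number. The forecaster read the start as a saturated hydride with a proton on the neighbouring amine nitrogen, and it reasoned that both hydrogens could cross to the carbonyl in one outer-sphere step, with the ketone never attaching to the metal. It took the reference minimum to be a hydrogen-bonded pair, with N5-H5 already touching O2, and concluded that the capture energy stayed outside the barrier. It judged the metal fairly electron-rich under benzene and alkoxide, the hydride therefore reactive, and it counted a stabilising contact between the fused aromatic ring and benzene at the saddle point. Against this it weighed C6, a conjugated aryl ketone carbon crowded by the neighbouring ethylthio group, which also donates electrons into the ring, though it allowed that the twist from that group might win part of the loss back by weakening conjugation. It settled on a modest barrier. It expected the hydride to lead and the proton to follow within the same asynchronous step, leaving C6-H3 still long and Ru3-H3 only modestly stretched at the saddle point. It pictured the product as an unsaturated amido complex, held by donation from nitrogen to the metal and by an alcohol hydrogen bond from O2-H5 to N5, and it reasoned that the lost carbonyl conjugation and the lost electron count made the step mildly uphill.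

Take the energies first. OrbMol v2 approximates ωB97M-V/def2-TZVPD; a small network trained at this level on similar steps corrected the electronic energies. Zero-point energy is not part of the electronic energies, and a hydrogen moves in this step. The scale is gas-phase electronic energy, from the starting minimum. The step passes over a saddle point 17.3 kcal/mol above the start. The start is one located arrangement of the partners, in one conformer, which need not be the lowest. The end lies 7.4 kcal/mol above the start, and the alcohol complex meets a return barrier of 9.9 kcal/mol. The path runs through to the alcohol, and it is less sure that no ion pair, with the hydride alone moved, lies on the way behind a saddle point of its own. On the barrier the forecaster named 8.0 kcal/mol, which is 9.3 kcal/mol too low. The guess for end minus start, 4.0 kcal/mol, was 3.4 kcal/mol too low.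

Now look at the moving atoms. At the transition state C6-H3 measures 1.20 Å, and at the transition state O2-H5 measures 1.44 Å. Ru3-H3 is 2.03 Å in the transition state, and N5-H5 is 1.12 Å at the saddle. O2-C6 measures 1.33 Å at the saddle point, and Ru3-N5 is 2.11 Å at the transition state. At the transition state the angle Ru3-H3-C6 comes to 145°, and at the transition state the angle N5-H5-O2 comes to 170°. The hydride still bridges metal and carbon at the saddle point, nearer to carbon, while the proton is on the move. In the arrangement computed, the aromatic ring on C6 faces the ring ligand of Ru3. The guess of 1.55 Å for C6-H3 in the transition state proved 0.35 Å too long. The forecast of 1.73 Å for Ru3-H3 in the transition structure turned out 0.30 Å too short. No bond lengths are given for the start and the end, as too few were checked.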